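Let us look at what the forecaster had on the desk, and what was missing. It had the drawn reaction, `[H]/N=[C:9](/[CH:6]=N/[H])[N:7](C)[C:3](=O)O>>C[N:7]=[C:9]=N.[H]/N=[CH:6]/[C:3](=O)O`, the bonds that change, and the questions to be answered. It had no number from any calculation. You can read the same drawing yourself. In the reactant `[H]/N=[C:9](/[CH:6]=N/[H])[N:7](C)[C:3](=O)O`, N7 carries a methyl group, the carboxyl carbon C3 and the carbon C9. C9 in turn is bonded to C6, which is an imine carbon with one hydrogen. On the product side there are two molecules, `C[N:7]=[C:9]=N` and `[H]/N=[CH:6]/[C:3](=O)O`. Which bonds must change? C3-C6 forms. C9-C6 breaks, and N7-C3 breaks. The reacting atoms C3, N7, C9 and C6 form a ring of four atoms at the transition state.

Now to the reasoning. The forecaster reasoned that a four-centre shift would be poorly set up for orbital overlap. It thought of the carboxyl carbon as an electron-poor migrating centre, unlike an allylic or hydrogen-like one, and so it expected a high barrier. The forecaster argued that the carbonyl oxygen could take up some charge, and that the imine nitrogen on C6 could steady a deficiency growing at C6. To the forecaster this help would count for little. How did it come to the lengths? The forecaster pictured C9-C6 as a normal single bond in the reactant and expected it to be clearly stretched at the saddle point. It thought of N7-C3 as an amide-like bond and expected that one to be stretched as well. The forecaster judged the geometry to be in the middle between the two sides, and it guessed a central transition state.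

The saddle point and the energies are the RGD1 data set's: electronic energies at B3LYP-D3/TZVP in the gas phase, each side as the set optimised it, each molecule on its own. The set assigned the saddle point to this reaction with a trained classifier and reports no path followed from it at a DFT level. Bond orders (Wiberg, IAO basis) and IAO charges are ours, at B3LYP-D3(BJ)/def2-SVP on the set's geometries.

Begin with the geometry of the four-membered ring of reacting atoms. For the bond that holds the two future products by their carbon atoms, the optimised saddle point shows a C9-C6 distance of 2.11 Å at the transition state. On this length, the forecast of 2.05 Å for C9-C6 is 0.06 Å shorter than the calculated value and counts as a hit. What about the bond from nitrogen to the carboxyl carbon? Here the structure has an N7-C3 distance of 1.54 Å. The forecast of 1.90 Å for N7-C3 is 0.36 Å longer than the calculated value. The new bond completes the set, with a C3-C6 distance of 1.86 Å.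

Lengths are one measure, and bond orders are another. You find C9-C6 with a bond order of 0.28 and N7-C3 with a bond order of 0.74. Beside them stands C3-C6 with a bond order of 0.50, and the fourth side of the ring has N7-C9 with a bond order of 1.49. How far has each bond come between the reactant and the products? In shares of the change, C9-C6 has made 71% of its change in bond order, and N7-C3 has made 28% of its change in bond order. For the forming bond, C3-C6 has made 53% of its change in bond order. Set side by side, C9-C6 is further along than N7-C3 at the transition state, and C3-C6 is further along than N7-C3 at the transition state. The spread among the three is caught in a synchronicity of 0.78 at the transition state. And the mean? On average the three forming and breaking bonds stand at 51% of their change in bond order at the transition state. As to where the saddle point stands between the two sides, the blind forecast that the transition state would be central holds: this is a central transition state.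

That leaves the energies. Comparing the two products with the reactant, the calculation gives a 20.4 kcal/mol reaction energy. For the back reaction you read a 63.0 kcal/mol reverse barrier above the separate products. How high is the climb in the forward direction? The saddle point has a barrier above the reactant that comes to 83.3 kcal/mol. Against that value, the blind forecast of 48.0 kcal/mol for the barrier lies 35.3 kcal/mol under the calculated value.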